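Let us put the step on the board and read it slowly: `c1(C)ccc(C[N:9](CCC[CH2:4][Br:7])[C@@H]2Cc3cc(ccc3C2)NC(=O)c2c(c(ccc2)C)-c2ccc(C(F)(F)F)cc2)o1>>C1[CH2:4][N+:9](CC1)(Cc1oc(C)cc1)[C@H]1Cc2c(C1)cc(NC(=O)c1cccc(c1-c1ccc(C(F)(F)F)cc1)C)cc2.[Br-:7]`. The forecaster reasoned that a neutral amine gives an ion pair here, and that charge should separate as N9 attacks C4 from behind the bond to bromine. The drawing shows a ring closure in which an amine drives out bromide from its own chain.

We can read the rest of the drawing ourselves. In the reactant N9 bears a methylfurylmethyl group, a ring carbon of the indane and a four-carbon chain that ends in C4 and Br7. N9-C4 forms and C4-Br7 breaks. The product has a new five-membered ring, and bromide stands beside it as the anion.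

The forecaster argued that the tether should bring N9 close to C4 at little cost. It thought that a five-membered closure would suit backside attack, with a modest bend in the angle of attack. Three alkyl-type substituents should make the nitrogen a good donor. The furylmethyl group was thought to withdraw electrons mildly. The indanyl group should raise the barrier slightly as the nitrogen becomes four-coordinate. Bromide should be a good leaving group. The forecaster assumed that this tethered case would lie at the lower end of the range for an amine and an alkyl bromide meeting as two molecules, or slightly below it.

The forecaster judged that the charge separation should make the transition state fairly late. It reasoned that much of the stretching of C4-Br7 should be done there. It also expected N9-C4 to be a partial bond, longer than a finished one.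

Now we turn to the calculation. The origin of both energies and geometries is a neural network potential, OrbMol v2. Energies are gas-phase electronic energy, counted from the minimum at the start of the path, unless noted.

We ask first how high the climb is, and the computation finds a barrier of 25.1 kcal/mol. The blind guess of 21.0 kcal/mol for the barrier came out 4.1 kcal/mol too low. Next on the board goes a reaction energy that comes to 3.2 kcal/mol between the path's two minima, with the products together as an ion pair. The barrier is that of one starting conformer.

Now the geometry, beginning with the bond to bromine. The optimised reactant has C4-Br7 measuring 1.95 Å in the path's first minimum, and the saddle point has C4-Br7 of length 2.55 Å in the transition structure. The guess of 2.55 Å for C4-Br7 came out right to the printed digit.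

One note on our terms: the bond orders are Wiberg values, taken from GFN2-xTB. The saddle point shows C4-Br7 with a bond order of 0.51 at the saddle point and N9-C4 with a bond order of 0.35.

Last on the board is the new bond. The product has an N9-C4 length of 1.52 Å at the product end of the path, and the saddle point has an N9-C4 distance of 2.01 Å in the transition structure. The forecast of 2.08 Å for N9-C4 was 0.07 Å too long. The potential stands in for ωB97M-V/def2-TZVPD. The uphill reaction energy belongs to the gas phase. A polar solvent stabilises the ammonium and bromide ions, and there such a ring closure runs downhill.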